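How high is the barrier when an alkyne held on gold closes a ring onto a neighbouring amino group? The step is this one: `[Au+:1]<-1(<-[C:3](C)#[C:5]1c1c(nc(cc1)Nc1ccc(cc1)Oc1ccc(cc1)Cl)[NH2:2])<-[C:4]1N(C)C(=C(N1C)C)C>>[Au:1](<-[C:4]1N(C)C(C)=C(N1C)C)[C:5]1=[C:3](C)[NH2+:2]c2nc(Nc3ccc(Oc4ccc(Cl)cc4)cc3)ccc21`. What happens here is the attack of an ortho heteroatom on an aryl alkyne bound to gold. On the drawing, Au1 holds the alkyne side-on through C3 and C5, C3 carries a methyl group, and C5 is bonded to a pyridine ring. The amino nitrogen N2 sits on the ring carbon next to the one bearing C5. That same ring carbon also neighbours the pyridine nitrogen, whose other neighbour carries an amino nitrogen with a phenyl ring, joined through oxygen to a chlorophenyl group. Behind the energies and geometries stands OrbMol v2 (a neural network potential). At the start Au1 holds a tetramethyl imidazolylidene carbene. By the drawing, C3-N2 forms while Au1-C3 breaks, which fuses a new ring onto the pyridine.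

The forecaster saw the structures, the type of step, the method and a remark on the start, but no number. The forecaster read the carbene as a strong donor that left the gold cation a softer acid, able to activate the alkyne only moderately. It judged N2 a poor nucleophile, its lone pair delocalised into the pyridine ring, and attack had to give up that amidine-like resonance. It judged that the arylamino group helped only a little and that N2 still ended as an ammonium-like centre. The closure looked endo, and the forecaster reckoned that bending the rigid alkyne to bring C3 within reach of N2 would load strain onto the saddle point, while the methyl group on C3 steadied growing positive charge there and favoured slippage of the metal toward C5, at a small cost in hindrance. With nothing present to take up the proton, the charge stayed localised on N2, and the gold-vinyl bond and the new carbon-nitrogen bond seemed to repay this only in part, which made the step moderately uphill. It reasoned that an uphill step implied a late saddle point, with the new bond well formed but still long and the metal far along its slip from C3.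

OrbMol v2 was fitted to ωB97M-V/def2-TZVPD; a small network taught at this level on similar steps corrected its electronic energies. The whole bears a single positive charge overall, and the counterion was left out. Barriers are counted from the first minimum, in gas-phase electronic energy. The ring closure crosses a saddle point 21.1 kcal/mol above the start. The barrier comes from one initial conformer. The guess for the barrier, 22.0 kcal/mol, was 0.9 kcal/mol too high. The second minimum sits 1.0 kcal/mol below the first. The electronic energies hold no zero-point energy. On the end minus the start the forecaster gave 10.0 kcal/mol, which is 11.0 kcal/mol too high. The same profile holds a return barrier of 22.1 kcal/mol.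

Turning to the geometry, C3-N2 passes from 2.27 Å at the top to 1.51 Å at the finish. For C3-N2 at the saddle point the guess came to 1.90 Å, 0.37 Å too short. At the outset Au1-C3 is 2.20 Å, at the top 2.71 Å, at the finish 3.04 Å. The guess for Au1-C3 in the transition structure, 2.65 Å, lay 0.06 Å too short. Around the metal, Au1-C5 goes from 2.31 Å at the outset to 2.08 Å at the top and to 2.05 Å at the finish, and at the outset the angle Au1-C5-C3 is 69°, at the top 105°, at the finish 127°. Within the former alkyne, C5-C3 goes from 1.23 Å at the outset to 1.26 Å at the top and to 1.34 Å at the finish. The carbene stays on the metal throughout: Au1-C4 goes from 2.03 Å through 2.04 Å at the top to 2.05 Å, and the angle C4-Au1-C5 is 177° at the top and 180° at the finish.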